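One swap between the two molecules: the acetyl member, `CSC(=S)Oc1ccccc1C(C)=O`, carries an acetyl group on the ring where the methoxy member, `COc1ccccc1OC(=S)SC`, carries a methoxy group, and everything else is identical. Drawn with labels, the acetyl member reacts as `CS[C:5](=[S:2])[O:7][c:6]1ccccc1C(C)=O>>CS[C:5]([S:2][c:6]1ccccc1C(C)=O)=[O:7]` and the methoxy member as `COc1cccc[c:6]1[O:7][C:5](SC)=[S:2]>>COc1cccc[c:6]1[S:2][C:5](SC)=[O:7]`. The aryl ring moves from oxygen to sulfur: C6-S2 forms and C6-O7 breaks. Around C5, C5-S2 drops to a single bond and O7-C5 rises to a double bond. The swapped group stands on the ring carbon next to C6, beside the atom that gains one bond and loses another, and on neither of the atoms of those two bonds.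

Open questions for me: how high is the barrier in each member, and what does the swap do to it? What does each transition state look like at C6 and at S2?

Energies to start with. The level is ωB97M-V/def2-TZVP//B3LYP-D3(BJ)/def2-SVP in the gas phase, the energies are given in electronic energy and a barrier is counted from the reactant at its lowest located minimum, unless something else is named. In the calculation, going from the methoxy member to the acetyl member lowers the barrier in electronic energy above the reactant at its lowest located minimum at ωB97M-V/def2-TZVP//B3LYP-D3(BJ)/def2-SVP in the gas phase by 3.7 kcal/mol, from 43.1 kcal/mol to 39.4 kcal/mol.

Next, the two transition states. Bond orders are Wiberg bond orders in the IAO basis and charges are IAO charges, at B3LYP-D3(BJ)/def2-SVP. The swapped group is a neighbour of C6. The bond to ask about then is C6-O7, the one leaving that carbon, with C6-S2 arriving on the same atom. What charge does C6 carry while these two bonds change? The charge on C6 at the transition state of the acetyl member, 0.17 e, is more positive than that at the transition state of the methoxy member, 0.13 e. Across the forming bond stands S2, the incoming sulfur. What does it carry at that point? The charge on S2 at the transition state of the methoxy member, -0.03 e, is more negative than that at the transition state of the acetyl member, 0.01 e.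

How far have the two bonds at C6 come, and how evenly? The two members are about the same in the mean share of their change in bond order that the two forming and breaking bonds have made, the charge on O7 and the synchronicity, all at the transition state, and the transition state is central in both members.

Where does the step end? The acetyl member arrives at `CSC(=O)Sc1ccccc1C(C)=O` and the methoxy member at `COc1ccccc1SC(=O)SC`, and the reaction energy in electronic energy between the reactant and the product, each at its lowest located minimum at ωB97M-V/def2-TZVP//B3LYP-D3(BJ)/def2-SVP in the gas phase for the acetyl member, -11.9 kcal/mol, is higher than that for the methoxy member, -15.3 kcal/mol.

For the barriers once more, the calculation has it that the barrier in electronic energy above the reactant at its lowest located minimum at B3LYP-D3(BJ)/def2-SVP in the gas phase for the methoxy member, 41.5 kcal/mol, is higher than that for the acetyl member, 38.7 kcal/mol.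

And the barrier against the charge on C6?

In this pair the lower barrier in electronic energy above the reactant at its lowest located minimum at ωB97M-V/def2-TZVP//B3LYP-D3(BJ)/def2-SVP in the gas phase goes with the more positive charge on C6 at the transition state.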